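Exam question: how does the reaction `CC(=O)[CH:7]=[N+:8]=[N-:9].C/[CH:4]=[N:1]/c1ccc(F)cc1>>CC(=O)[C@H:7]1[N:8]=[N:9][N:1](c2ccc(F)cc2)[C@@H:4]1C` run from its two reactants to the ring, and how high is its barrier?

The left-hand species carries the reacting carbon C7, which bears one hydrogen and a ketone carbonyl group with its methyl. C7 is joined by a double bond to N8, and N8 by a double bond to the terminal N9. As drawn, N8 has a formal positive charge and N9 a formal negative charge. The right-hand species has C4, which bears one hydrogen and a methyl group, joined by a double bond to N1. N1 carries a phenyl ring with fluorine at the para position.

The product is a five-membered ring. Its ring atoms run C7, N8, N9, N1, C4 and back to C7. No formal charge remains on N8 or N9. The ketone group stays on C7, the methyl group on C4 and the fluorinated ring on N1. Two bonds form, C7-C4 and N9-N1. C7-N8 drops to a single bond, and C4-N1 drops to a single bond. N8-N9 is drawn double on both sides of the arrow.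

The step drawn here, read from left to right, is a 1,3-dipolar cycloaddition of a diazo compound to an imine.

The path runs in one stage. Throughout, unless something else is named, barriers are counted from the complex of the two partners and given in electronic energy, in the gas phase, at B3LYP-D3(BJ)/def2-SVP. Likewise, bond orders are Wiberg bond orders in the IAO basis and charges are IAO charges.

Take the pairs C7-C4 and N9-N1: at 2% of the stretch of the path in which the bonds change, the electronic energy at B3LYP-D3(BJ)/def2-SVP in the gas phase is 16.7 kcal/mol above the complex of the two partners, with C7-C4 at 2.45 Å (bond order 0.09), N9-N1 at 2.53 Å (0.05).

Where does the transition state lie on the path? The transition state is reached at 20% of the stretch of the path in which the bonds change. How far have the two forming bonds come at that point? Early or late is judged here by the bond orders: on average the two forming bonds have come 37% of their way at the transition state (early under 40%, late over 60%), which makes it early; the place on the way, in per cent of the stretch, is a second measure. At the transition state the reacting atoms form a ring of five atoms, and its form is s-trans, with the oxygen of the carbonyl group on C7 on the side of its bond to C7 away from the double bond C7-N8.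

How high is the barrier? In the calculation the climb comes to a 28.2 kcal/mol barrier above the complex of the two partners, in electronic energy at B3LYP-D3(BJ)/def2-SVP in the gas phase. Beside it stands a 28.3 kcal/mol barrier above the complex of the two partners, in electronic energy at ωB97M-V/def2-TZVP//B3LYP-D3(BJ)/def2-SVP in the gas phase.

Look again at C7-C4 and N9-N1: at 98% of the stretch of the path in which the bonds change, the electronic energy at B3LYP-D3(BJ)/def2-SVP in the gas phase is 2.0 kcal/mol above the complex of the two partners, with C7-C4 at 1.53 Å (bond order 0.97), N9-N1 at 1.41 Å (1.07).

The path goes on beyond the point at 98% of that stretch: the energy there is still 11.9 kcal/mol above the minimum at the product end of the path. The calculation gives a reaction energy that comes to -9.9 kcal/mol between the minima at the two ends of the path, in electronic energy at B3LYP-D3(BJ)/def2-SVP in the gas phase.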